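First look at the structures: `CS[C:7](=[S:9])[O:6][C:8]1(C#N)CCCC[CH2:4]1>>CS[C:7]([SH:9])=[O:6].N#C[C:8]1=[CH:4]CCCC1`.

The forecaster pictured S9 reaching over to H4 on C4 through a six-membered cyclic transition state made of C4, C8, O6, C7, S9 and H4. As drawn, from left to right, this step is a Chugaev elimination.

What can be read off the drawing? C7 carries a sulfur with a methyl group, the oxygen O6, and S9 by a double bond. O6 joins C7 to C8, a ring carbon that also bears the cyano group. C4 is the neighbouring ring carbon and carries H4. On the product side, the former H4 sits on S9, and the ring holds a double bond between C4 and C8. H4-S9 forms, and H4-C4 and C8-O6 break. C4-C8 rises to a double bond, O6-C7 rises to a double bond, and C7-S9 drops to a single bond.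

How high would the barrier be? The forecaster reasoned that a tertiary C8 leaving oxygen should let the cleavage of C8-O6 run ahead of the hydrogen transfer. Positive character should then build on C8. The cyano group on C8 would work against that positive character and should raise the barrier somewhat. The double bond forming next to the cyano group would be conjugated with it, and that should partly offset the cost. The forecaster argued that hydrogen transfer from carbon to a soft sulfur through such a ring should be intrinsically easy. It reasoned that a six-centre elimination should have a barrier above ordinary hydrogen transfers and below homolytic cleavage. It judged that the tertiary carbon with its cyano group should fix the place of the barrier in that range.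

How would the transition state look? The forecaster expected C8-O6 to be stretched strongly and H4-C4 to be stretched less. H4 would stand between its two partners but still closer to C4. The forecaster concluded that the transition state would be central.

Now the climb itself. What follows is electronic energy at PBE0-D3(BJ)/def2-TZVP on geometries from B3LYP-D3(BJ)/def2-SVP in the gas phase, with each barrier counted from the minimum at the reactant end of the path, wherever nothing else is named. On the geometries optimised at B3LYP-D3(BJ)/def2-SVP, the saddle point's and those of the minima on both sides, the barrier in electronic energy above the minimum at the reactant end of the path in the gas phase comes to 29.5 kcal/mol at B3LYP-D3(BJ)/def2-SVP, 40.0 kcal/mol at M06-2X/def2-TZVP, 38.4 kcal/mol at ωB97M-V/def2-TZVP, 37.5 kcal/mol at ωB97X-D/def2-SVP and 32.0 kcal/mol at PBE0-D3(BJ)/def2-TZVP. The blind forecast of 35.0 kcal/mol for the barrier in electronic energy above the minimum at the reactant end of the path at PBE0-D3(BJ)/def2-TZVP//B3LYP-D3(BJ)/def2-SVP in the gas phase lies 3.0 kcal/mol over the calculated value.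

What does a surrounding medium do to that climb? At B3LYP-D3(BJ)/def2-SVP, in electronic energy, the SMD (solvation model based on density) continuum model of acetonitrile in place of the gas phase lowers the barrier, counted from the reactant at its lowest located minimum, by 2.0 kcal/mol. At B3LYP-D3(BJ)/def2-SVP, in electronic energy, the SMD (solvation model based on density) continuum model of toluene in place of the gas phase lowers the barrier, counted from the reactant at its lowest located minimum, by 1.1 kcal/mol.

Where do the two ends of the path stand relative to each other? The step comes with a reaction energy of -4.4 kcal/mol in electronic energy between the minima at the two ends of the path at PBE0-D3(BJ)/def2-TZVP//B3LYP-D3(BJ)/def2-SVP in the gas phase.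

Next comes the geometry, starting on the carbon-hydrogen side. The optimised structures have H4-C4 at 1.10 Å at the reactant end of the path and H4-C4 at 1.18 Å at the transition state. The forecast of 1.35 Å for H4-C4 is 0.17 Å longer than the calculated value.

Then the bond to oxygen. The computed path goes from C8-O6 at 1.46 Å at the reactant end of the path to C8-O6 at 2.14 Å at the transition state. The forecast of 2.15 Å for C8-O6 is 0.01 Å longer than the calculated value and counts as a hit.

What of the sulfur side? The structures there have H4-S9 at 1.95 Å and H4-S9 at 1.35 Å at the product end of the path.

The remaining question is the look of the transition state, and charges and bond orders come in here. The charges are IAO charges and the bond orders are of Wiberg's kind, in the IAO basis, at B3LYP-D3(BJ)/def2-SVP. At the oxygen the calculation has a charge of -0.31 e on O6 at the reactant end of the path, then a charge of -0.43 e on O6 at the transition state. Among the drawn changes, the saddle point shows H4-C4 with a bond order of 0.69, C8-O6 with a bond order of 0.27 and H4-S9 with a bond order of 0.22. Around the rest of the ring it shows C4-C8 with a bond order of 1.19, O6-C7 with a bond order of 1.50 and C7-S9 with a bond order of 1.29.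

How far has each bond come? C8-O6 stands at 69% of its change in bond order. H4-C4 stands at 26% of its change in bond order, and H4-S9 stands at 21% of its change in bond order. On average the three forming and breaking bonds stand at 39% of their change in bond order. The blind forecast that the transition state would be central does not hold: the transition state is early.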